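A: Start with the groups in `CC[C:8](CC=O)([CH2:1]C)[Se@@:3](C)=[O:7]>>CC/[C:8](CC=O)=[CH:1]/C.C[Se:3][OH:7]`. C8 carries an ethyl group, a two-carbon chain ending in an aldehyde, C1 and Se3, and it bears no hydrogen. C1 carries a methyl group, H1 and one further hydrogen. Se3 carries a methyl group and is double-bonded to O7.

B: Which bonds have to change?

A: H1-O7 forms, while H1-C1 and C8-Se3 break, C1-C8 rises to a double bond, and Se3-O7 drops to a single bond. That leaves selenium with its methyl group and an oxygen that now holds H1. The step drawn here, read from left to right, is a selenoxide syn elimination.

B: What would one expect from the substitution at C8?

A: The forecaster reasoned that a fully substituted C8 should stabilise positive character as C8-Se3 loosens. It concluded that the cleavage of C8-Se3 would run ahead of the transfer of H1. It also reasoned that the long, soft carbon-selenium bond should have travelled further toward rupture than H1-C1.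

B: And the ease of the step?

A: It judged that a strong internal base on selenium and a weak, long carbon-selenium bond should make the step facile. It expected both breaking bonds to be stretched at the transition state.

B: So what does the saddle point look like?

A: The optimised structure has 1.33 Å for H1-O7 and 1.28 Å for H1-C1 and 2.57 Å for C8-Se3 at the transition state, along with an angle H1-C1-C8-Se3 of 2° at the transition state.

B: Against what starting lengths?

A: The path opens with H1-C1 measuring 1.10 Å at the reactant end of the path and C8-Se3 measuring 2.09 Å. The blind forecast of 1.35 Å for H1-C1 at the transition state came out 0.07 Å too long, which counts as a hit. On the selenium side, the forecast of 2.45 Å for C8-Se3 came out 0.12 Å too short, which counts as a hit.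

B: How far has each bond come in electronic terms?

A: Charges are IAO charges and bond orders are Wiberg bond orders in the IAO basis, at B3LYP-D3(BJ)/def2-SVP. The bond order of C8-Se3 at the transition state, 0.41, is smaller than that of H1-C1, 0.53. H1-O7 has made 45% of its change in bond order at the transition state; H1-C1 has made 44% of its change in bond order; C8-Se3 has made 47% of its change in bond order. The blind forecast that C8-Se3 would be further along than H1-C1 at the transition state does not hold: at the transition state, C8-Se3 and H1-C1 are about equally far along.

B: And the new double bond?

A: In the calculation, C1-C8 stands at a bond order of 1.27 for C1-C8 at the transition state.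

B: Where does that place the saddle point on the path?

A: The three forming and breaking bonds have made 45% of their change in bond order on average. The saddle point is central, and the path has a single stage.

B: Which motion carries the system across?

A: The saddle point has a single imaginary frequency of 814i cm-1. Of the stretching of the three forming and breaking bonds in the imaginary mode, H1-O7 makes up 56%, and of the stretching of the three forming and breaking bonds in the imaginary mode, C8-Se3 makes up 1%.

B: How high is the climb?

A: Here the level is PBE0-D3(BJ)/def2-TZVP//B3LYP-D3(BJ)/def2-SVP in the gas phase, energies are told in electronic energy and a barrier is measured from the reactant at its lowest located minimum, save where something else is named. The calculation gives a 21.9 kcal/mol barrier above the reactant at its lowest located minimum, in electronic energy at PBE0-D3(BJ)/def2-TZVP//B3LYP-D3(BJ)/def2-SVP in the gas phase. The blind forecast of 20.0 kcal/mol for the barrier in electronic energy above the reactant at its lowest located minimum at PBE0-D3(BJ)/def2-TZVP//B3LYP-D3(BJ)/def2-SVP in the gas phase came out 1.9 kcal/mol too low, which counts as a hit.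

B: Does a surrounding medium move that climb?

A: At B3LYP-D3(BJ)/def2-SVP, in electronic energy, the SMD (solvation model based on density) continuum model of acetonitrile in place of the gas phase raises the barrier, counted from the reactant at its lowest located minimum, by 1.2 kcal/mol.

B: Where does the step end?

A: It ends with a 2.3 kcal/mol reaction energy between the separate, relaxed molecules of the two sides, in electronic energy at PBE0-D3(BJ)/def2-TZVP//B3LYP-D3(BJ)/def2-SVP in the gas phase.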